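`c1cc(C2OCCO2)[c:4]([N:8]=[N+:6]=[N-:2])[n:3]c1`

How far along its path does the saddle point of this step lie, and how does it stand among the steps of its kind?

Look for N3-N2, the bond to be made, and for any bond to be broken, in the reaction as drawn: `c1cc(C2OCCO2)[c:4]([N:8]=[N+:6]=[N-:2])[n:3]c1>>c1cc(C2OCCO2)[c:4]2[n:8][n:6][n:2][n:3]2c1`. The step drawn here, read from left to right, is an azide-tetrazole ring closure.

Let us read the left side atom by atom. The molecule there is a pyridine that carries two groups on neighbouring ring carbons. N3 is the ring nitrogen. C4 is a ring carbon bonded to N3, and it carries the azide group through N8. The azide is an open chain of three nitrogens: N8 is bonded to C4, N6 stands in the middle with a formal positive charge, and N2 stands at the free end with a formal negative charge. The ring carbon on the other side of C4 carries the second group, a dioxolane ring, joined through the carbon that lies between its two oxygens. The dioxolane ring stands right next to the carbon that bears the azide, and it appears unchanged on the right side of the arrow. The other three ring carbons each carry one hydrogen, and one of them is the second neighbour of N3.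

Now follow the chain round. N2, the free end, has to reach N3, and N3-N2 is the one new bond of the step. In the reactant, N3 is bonded to its two ring neighbours alone: C4 and a carbon that bears hydrogen. In the product, N3 is bonded to those two atoms and to N2. No bond breaks in this step, and every link of the azide chain is still present on the right. C4-N8, N8-N6 and N6-N2 stand on both sides of the arrow, and only their bond orders change.

The product has a five-membered ring fused to the six-membered pyridine ring. The members of the new ring are C4, N8, N6, N2 and N3, and C4 and N3 are the atoms it shares with the pyridine ring. Four of its members are nitrogens. The drawn product carries no formal charge on any atom. There is one molecule on each side of the arrow, with the same atoms on both. What remains to ask is where N3-N2 stands at the saddle point, on the path between these two structures.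

Energies are electronic, at B3LYP-D3(BJ)/def2-SVP in the gas phase, counted from the minimum at the reactant end of the path; how far a bond has come means the share made of its change in Wiberg bond order between the path's two ends. The barrier comes to 20.1 kcal/mol, the reaction energy to +0.9 kcal/mol. At the saddle point N3-N2 measures 1.99 Å (bond order 0.44). The forming bond has come 36% of its way at the saddle point; the 382 steps of its class computed alike show a median of 36%, eight of ten between 23% and 39%: this step lies inside that span. Of these steps the half with a reaction energy of +0.9 kcal/mol or under has its saddle points at a median of 25%, the other half at 38%: in this class the bonds have come less far at the saddle points of the steps with the lower reaction energies; this step is of the half with the lower reaction energies. Beside two other classes computed alike, from the most downhill on, each with its median reaction energy and the median of how far the bonds have come at its saddle points: 149 steps of the kind a 1,3-dipolar cycloaddition of a nitrile imine to an alkyne: -107.9 kcal/mol, 15%; 415 steps of the kind a 1,3-dipolar cycloaddition of a nitrone to an alkene: -20.9 kcal/mol, 39%; this step's own class, 382 steps: +0.9 kcal/mol, 36%. Within 13 points of the median of this step's class: there lie eight of ten or more of its steps, and so much a next step of the class has to allow for; less far the lower that next step's reaction energy. On the same geometries the more reliable ωB97M-V/def2-TZVP gives this step a reaction energy of -4.9 kcal/mol. In electronic energy the step is therefore downhill, not uphill. At ωB97M-V/def2-TZVP the median reaction energy for this step's class would be about -5 kcal/mol in place of +0.9 kcal/mol, so over half of the steps counted for it are downhill, not uphill.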